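`C[C:7](=[O:9])/[CH:5]=[CH:4]/Cl.C[C:6](C)=[CH:3]c1ccco1`

The reacting atoms make a ring of six, O9, C7, C5, C4, C3 and C6, and this is the reaction that closes it: `C[C:7](=[O:9])/[CH:5]=[CH:4]/Cl.C[C:6](C)=[CH:3]c1ccco1>>C[C:7]1=[CH:5][C@H:4](Cl)[C@@H:3](c2ccco2)[C:6](C)(C)[O:9]1`. As drawn, from left to right, this step is a hetero-Diels-Alder reaction of a heterodiene with an alkene. The heterodiene is `C[C:7](=[O:9])/[CH:5]=[CH:4]/Cl`, a methyl ketone with a chlorovinyl group on its carbonyl carbon: O9 is the carbonyl oxygen, C7 the carbonyl carbon, and C5 and C4 are the two alkene carbons, with the chlorine on C4. Across the C4-C5 double bond, the acetyl group and the chlorine are drawn trans. The alkene is `C[C:6](C)=[CH:3]c1ccco1`: C6 bears two methyl groups, and C3 bears a furan ring, attached through the furan carbon next to the furan oxygen. The product `C[C:7]1=[CH:5][C@H:4](Cl)[C@@H:3](c2ccco2)[C:6](C)(C)[O:9]1` is a single molecule, a dihydropyran, a six-membered ring with O9 as its one oxygen. Two bonds are new on the product side: C4-C3 forms and O9-C6 forms. C7-O9 drops to a single bond, C4-C5 drops to a single bond and C3-C6 drops to a single bond, while C5-C7 rises to a double bond. No bond is gone outright. The ring oxygen O9 is attached to C7 of that new double bond, an enol ether. C4, with the chlorine, and C3, with the furan ring, are drawn as neighbouring stereocentres in the product. The shape of the transition state is exo. In this class two molecules become one; the geometries, the harmonic frequencies and the energies all come from one level, B3LYP-D3(BJ)/def2-SVP in the gas phase; the two reaction energies told here are taken between the separate, relaxed molecules of the two sides, as the product side's energy less the reactant side's; 298.15 K, every species an ideal gas at 1 atm. A correction of +19.9 kcal/mol leads from this step's reaction energy of -29.1 kcal/mol in electronic energy to -9.2 kcal/mol in free energy. The entropy term alone comes to +16.5 kcal/mol: the product is one molecule where two moved and turned freely, and that motion is now vibration; zero-point energy and thermal enthalpy make up the other +3.4 kcal/mol of the correction. Over all 22,021 computed steps in which two molecules become one, whatever their class, none larger than 28 non-hydrogen atoms, around a median of +18.1 kcal/mol, four in five of the corrections lie from +16.1 kcal/mol to +19.7 kcal/mol; where no class is known, add 18.1 kcal/mol to the electronic reaction energy and keep a margin of 2.0 kcal/mol. The margin is too narrow for some kinds of joining, though, whose correction is only about 15 kcal/mol. Counting this class alone, 174 steps give a median correction of +19.1 kcal/mol, four in five between +18.3 kcal/mol and +19.8 kcal/mol; the step told here stands over that range. For a further step of the class: add 19.1 kcal/mol to its electronic reaction energy to obtain the one in free energy; margin 0.8 kcal/mol, that range's farthest reach from its median; both margins are on the correction between the two kinds of energy, neither on the level's own error. This step by the coarser rule: -11.0 kcal/mol, against -9.2 kcal/mol from the calculation, a gap of 1.8 kcal/mol, inside that rule's margin of 2.0 kcal/mol. The class's rule yields -29.1 kcal/mol plus 19.1 kcal/mol, that is -10.0 kcal/mol, and leaves 0.8 kcal/mol to the computed -9.2 kcal/mol: inside the class's margin of 0.8 kcal/mol; here the class's rule comes nearer; since the class's margin is the longer side of the class's range, a step beyond the end nearer the median can still lie inside that margin.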